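Question: for the step `CNC[C:2](C)=[O:3].C[CH3:5]>>CNC[C:2](C)([OH:3])[CH2:5]C`, which bonds change, how far is its barrier corrected, and what margin belongs on a further step of its class?

The ring of atoms in which the bonds change, at the saddle point, is made of four atoms: C2, O3, H5 and C5. The steps classed with this one are steps that start from two molecules, taken from a public data set and computed anew; they share one pattern of bonds with it: a carbon-carbon bond forms, a hydrogen-oxygen bond forms, a carbon-hydrogen bond breaks and a carbon-oxygen double bond becomes a single bond. The sorting looks at the changing bonds and at which of them share an atom, at nothing beyond in the molecules; the members hold up to 10 non-hydrogen atoms.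

One molecule is the ketone `CNC[C:2](C)=[O:3]`. Its carbonyl carbon C2 carries O3 by a double bond, a methyl group and a methylene group; that methylene group is joined to the nitrogen of a secondary amine, which carries a methyl group of its own. The other molecule is ethane, `C[CH3:5]`: C5 is one of its two carbons, and it bears H5, two further hydrogens and the other carbon as a methyl group. The C5-H5 bond breaks, and the new O3-H5 bond forms on the carbonyl oxygen. The new C2-C5 bond forms between the carbonyl carbon and the ethane carbon, and C2-O3 drops to a single bond. The product `C[CH2:5][C:2](C)([OH:3])CNC` is a tertiary alcohol: C2 now bears a hydroxyl group through O3 and an ethyl group through C5.

The two barriers are taken from the separated molecules; one level serves throughout, B3LYP-D3(BJ)/def2-SVP in the gas phase, for geometries and harmonic frequencies too; in this class two molecules meet at the saddle point. A barrier with zero-point energy is the electronic barrier plus the change in the energy that vibrations retain at absolute zero. A correction of -1.4 kcal/mol leads from this step's barrier of 76.5 kcal/mol in electronic energy to 75.1 kcal/mol with zero-point energy. Counted over 86 of the class's steps, the correction has a median of -2.0 kcal/mol; the middle four fifths reach from -2.9 kcal/mol to -1.0 kcal/mol; the step told here lies inside that range. An estimate for a further step of the class: its electronic barrier with 2.0 kcal/mol taken off, give or take 1.0 kcal/mol; at least four counted steps in five bear that out. Applied here the rule yields 74.5 kcal/mol, the calculation 75.1 kcal/mol; that leaves 0.6 kcal/mol, which is inside the margin.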